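In `C[N:4]=[N+:9]=[N-:7].C1CC[C:8](C2CC2)=[CH:2]C1>>C[N:4]1[N:9]=[N:7][C@@H:2]2CCCC[C@:8]12C1CC1`, N4 carries the methyl group of the azide, N7 is its terminal nitrogen, and N9 stands between the two. On the alkene, C8 carries a cyclopropyl group and a methylene of the ring, while C2 carries one hydrogen and the other ring methylene next to it. The double bond lies in a six-membered carbon ring.

The step drawn here, read from left to right, is a 1,3-dipolar cycloaddition of an azide to an alkene.

Reading the two sides of the drawing against each other, N4-C8 forms and N7-C2 forms. The nitrogen with the methyl group thus ends up on the carbon with the cyclopropyl group, and the terminal nitrogen ends up on the carbon with the hydrogen. C8-C2 drops to a single bond, and N4-N9 drops to a single bond as well. The product as drawn has a five-membered ring with three nitrogens in it, fused to the six-membered carbon ring. C8 ends with no hydrogen on it, and C2 keeps its one. The methyl group stays on N4 and the cyclopropyl group stays on C8.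

The path can now be followed through energies and bond orders. What follows is electronic energy at B3LYP-D3(BJ)/def2-SVP in the gas phase, with each barrier counted from the complex of the two partners, wherever nothing else is named. By bond order is meant the Wiberg bond order in the IAO basis.

Two distances carry this step, N4-C8 and N7-C2. How long are they at a point on the climb, and what is the energy there?

The point at 26% of the stretch of the path in which the bonds change has an electronic energy at B3LYP-D3(BJ)/def2-SVP in the gas phase of 18.5 kcal/mol above the complex of the two partners, with 2.32 Å for N4-C8 (bond order 0.16), 2.30 Å for N7-C2 (0.20).

Where does the transition state lie?

The transition state is reached at 41% of the stretch of the path in which the bonds change.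

How much of their change in bond order have N4-C8 and N7-C2 made at that saddle point?

The two forming bonds have made 35% of their change in bond order at the transition state, on average: by that measure (under 40% early, over 60% late) it is early; where it lies on the way, in per cent of the stretch, is another measure.

How high is the saddle point?

The calculation gives a 20.7 kcal/mol barrier at B3LYP-D3(BJ)/def2-SVP in the gas phase, in electronic energy, above the complex of the two partners, and alongside it stands a 25.3 kcal/mol barrier at ωB97M-V/def2-TZVP//B3LYP-D3(BJ)/def2-SVP in the gas phase, in electronic energy, above the complex of the two partners.

Past the saddle point, what lengths do N4-C8 and N7-C2 have, and what energy remains?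

The point at 76% of the stretch of the path in which the bonds change has an electronic energy at B3LYP-D3(BJ)/def2-SVP in the gas phase of 6.6 kcal/mol above the complex of the two partners, with 1.85 Å for N4-C8 (bond order 0.68), 1.75 Å for N7-C2 (0.80). The path goes on beyond the point at 76% of that stretch: the energy there is still 27.3 kcal/mol above the minimum at the product end of the path. The step as drawn comes to a -20.7 kcal/mol reaction energy at B3LYP-D3(BJ)/def2-SVP in the gas phase, in electronic energy, between the minima at the two ends of the path.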